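The two reactions, acetoxy member and then isopropyl member, are `CC(=O)O[C:9]1=[CH:7][CH2:6][N:3]=[N:8][C@@H:1]1C>>CC(=O)O/[C:9]([CH:7]=[CH2:6])=[CH:1]\C.[N:3]#[N:8]` and `CC(C)[C:9]1=[CH:7][CH2:6][N:3]=[N:8][C@@H:1]1C>>CC(C)/[C:9]([CH:7]=[CH2:6])=[CH:1]\C.[N:3]#[N:8]`.

Taken from left to right as drawn, the one reaction is a retro-Diels-Alder loss of dinitrogen from a 3,6-dihydropyridazine to a diene and so is the other.

The single change between the two structures is the group on C9: the acetoxy member carries an acetoxy group there, bound through its oxygen, and the isopropyl member carries an isopropyl group, bound through its central carbon. On the left-hand side of each reaction stands one molecule, a six-membered ring of C1, N8, N3, C6, C7 and C9. On the right-hand side stand two molecules: dinitrogen, made of N3 and N8, and an open-chain diene with the carbon sequence C6, C7, C9, C1. In both members, C6-N3 and C1-N8 break. C6-C7 and C9-C1, single bonds on the left-hand side, are double bonds on the right-hand side, and C7-C9 drops to a single bond. N8-N3, a double bond on the left-hand side, is a triple bond on the right-hand side. The changed group sits on C9 on each side, and C9 is an atom whose bonds change: it belongs to C7-C9 and to C9-C1. C9 is next to C1, an end of the broken C1-N8 bond, and two bonds from C6, an end of the broken C6-N3 bond.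

The structures of reactants and products were optimised once, in the gas phase, and both media use them; two reaction energies within 1.0 kcal/mol of each other are too close to call; otherwise the more negative one is named as the lower; what is compared throughout is the electronic reaction energy at B3LYP-D3(BJ)/def2-SVP; both reaction energies are defined alike: the difference between the separate, relaxed molecules of the two sides, with the left-hand side subtracted.

In the gas phase, -32.7 kcal/mol is computed as the reaction energy of the acetoxy member, -28.1 kcal/mol as that of the isopropyl member; the two differ by 4.6 kcal/mol, with the acetoxy member the lower.

The reaction energies in a conductor-like polarizable continuum model of acetonitrile are -30.3 kcal/mol (the acetoxy member) and -24.6 kcal/mol (the isopropyl member): the acetoxy member is lower in reaction energy by 5.7 kcal/mol.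

On paper, the isopropyl member's reaction forwards and the acetoxy member's backwards add up to an exchange, whose energy is the isopropyl member's reaction energy less the acetoxy member's.

As the medium changes, the acetoxy member's reaction energy shifts by +2.4 kcal/mol, the isopropyl member's by +3.5 kcal/mol; that takes the difference from +4.6 kcal/mol to +5.7 kcal/mol: a change of 1.1 kcal/mol.

The count for this class covers 315 pairs built from 253 reactions: the median sizes are 3.2 kcal/mol for the shift of a reaction energy and 0.4 kcal/mol for the change of a difference; in eight pairs out of ten the change stays at 0.8 kcal/mol or less; for the 240 pairs that can be ranked in the gas phase, the ranking in the conductor-like model of acetonitrile is the same in 221, reversed in 1 and too close to call in 18; this pair was itself counted.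

If the pair is a new one of this class, carry the difference in the gas phase over unchanged; eight times out of ten the difference in the conductor-like model of acetonitrile lies within 0.8 kcal/mol of that; the ranking is kept in 221 of 240 ranked pairs; the 0.4 kcal/mol of a difference compares with 3.2 kcal/mol for a reaction energy on its own: at least double; the counts compare one setting with the other and give no verdict on the continuum model.

For this pair the rule is off by 1.1 kcal/mol, a miss outside the 0.8 kcal/mol that covers eight pairs in ten; and the acetoxy member keeps the lower reaction energy from the gas phase to the conductor-like model of acetonitrile.

How often such an estimate holds was counted on some computed cases of the class; for further cases it may hold less often.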